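Start with what is drawn. In `CC[N+:5](=[CH2:2])[O-:7]` the carbon C2 is a bare methylene end, doubly bonded to N5; N5 carries an ethyl group and a formal positive charge, and its neighbour O7 carries the formal negative charge. In `C[C:3]([N+](=O)[O-])=[CH2:9]` the alkene carbon C3 bears both a methyl group and a nitro group, while C9 is an unsubstituted methylene end. The product `CC[N:5]1[CH2:2][C@@:3](C)([N+](=O)[O-])[CH2:9][O:7]1` is a five-membered ring of one nitrogen, one oxygen and three carbons, with methyl and nitro on the same ring carbon, C3, which is now a stereocentre.

Two new bonds are needed: C2-C3 forms and O7-C9 forms. Going by the drawings, C2-N5 drops to a single bond, and C3-C9 drops to a single bond as well. At the saddle point the reacting atoms form a ring of five atoms, and the approach is endo. That saddle point, and the minima on both sides of it, were optimised at B3LYP-D3(BJ)/def2-SVP in the gas phase; every other level is a single point on those same geometries.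

For somebody who wants to quote a barrier for this ring closure, the open questions are plain ones. How high is the barrier at the level of the geometries? What does a change of level do to that number, and by how much? A word on conventions comes before any answer: unless something else is named, an energy here is an electronic energy at B3LYP-D3(BJ)/def2-SVP in the gas phase, and a barrier is counted from the separated molecules.

The shifts come before the barriers. Taking the M06-2X level as the first change, in electronic energy in the gas phase, the change from B3LYP-D3(BJ)/def2-SVP to M06-2X/6-31G(d)//B3LYP-D3(BJ)/def2-SVP moves the barrier, counted from the separated molecules, by 0.1 kcal/mol, which counts as about the same. For the other change of level, in electronic energy in the gas phase, the change from B3LYP-D3(BJ)/def2-SVP to ωB97X-D/def2-TZVP//B3LYP-D3(BJ)/def2-SVP raises the barrier, counted from the separated molecules, by 7.6 kcal/mol.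

Now the barriers themselves, in that order of levels: on the geometries optimised at B3LYP-D3(BJ)/def2-SVP, the saddle point's and those of the minima on both sides, the barrier in electronic energy above the separated molecules in the gas phase comes to 0.7 kcal/mol at B3LYP-D3(BJ)/def2-SVP, 0.7 kcal/mol at M06-2X/6-31G(d) and 8.3 kcal/mol at ωB97X-D/def2-TZVP.

What does the ring closure give back? For the level of the geometries the calculation finds a reaction energy in electronic energy between the separate, relaxed molecules of the two sides at B3LYP-D3(BJ)/def2-SVP in the gas phase that comes to -30.0 kcal/mol. The next single points yield a reaction energy in electronic energy between the separate, relaxed molecules of the two sides at M06-2X/6-31G(d)//B3LYP-D3(BJ)/def2-SVP in the gas phase that comes to -40.2 kcal/mol. The remaining single points come out with a reaction energy in electronic energy between the separate, relaxed molecules of the two sides at ωB97X-D/def2-TZVP//B3LYP-D3(BJ)/def2-SVP in the gas phase that comes to -30.1 kcal/mol.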